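Which bonds change when these two molecules meet, and how high is the climb?

Begin with the ring of five atoms that closes in this reaction: `C1CC1[N+:6](=[CH2:4])[O-:7].CC[C:9](C(F)(F)F)=[O:8]>>CC[C@:9]1(C(F)(F)F)[O:7][N:6](C2CC2)[CH2:4][O:8]1`. As drawn, from left to right, this step is a 1,3-dipolar cycloaddition of a nitrone to a carbonyl group. Partner A is `[CH2:4]=[N+:6]([O-:7])C1CC1`, which bears C4, N6 and O7, and partner B is `CC[C:9](=[O:8])C(F)(F)F`, which bears O8 and C9.

Now read the drawing around that ring. C4 is a methylene end, double-bonded to N6. N6 bears the positive charge, and it also holds a three-membered carbon ring and O7, which bears the negative charge. C9 is a carbonyl carbon, double-bonded to O8, and it carries an ethyl group and a trifluoromethyl group. Two bonds form, C4-O8 and O7-C9. C4-N6 drops to a single bond, and O8-C9 drops to a single bond. That leaves several things open. How long are the new bonds at the transition state? Which partner gives electrons to the other? What does it cost to bend each partner into shape?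

Take the saddle point, which has a single imaginary frequency of 383i cm-1. The optimised structure has 2.00 Å for C4-O8 and 1.76 Å for O7-C9 at the transition state. For scale, compare a C4-O8 distance of 1.43 Å at the product end of the path and an O7-C9 distance of 1.44 Å. To go beyond distances we need one convention: charges are IAO charges and bond orders are Wiberg bond orders in the IAO basis, at B3LYP-D3(BJ)/def2-SVP.

Which of the two new bonds has come further? C4-O8 stands at 37% of its change in bond order at the transition state, and O7-C9 stands at 56% of its change in bond order. O7-C9 is further along than C4-O8 at the transition state. The two bonds drawn double in the reactants show a C4-N6 bond order of 1.46 at the transition state and an O8-C9 bond order of 1.36. Where does this point lie between the two ends? On average the two forming bonds stand at 47% of their change in bond order, and this is a central transition state. The path runs in one stage.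

Which way do the electrons go? Partner A has given up 0.22 e of charge at the transition state, and partner B has taken up 0.22 e of charge at the transition state. The orbitals of the separate partners bear on the same question: the gap from the HOMO of partner B to the LUMO of partner A at B3LYP-D3(BJ)/def2-SVP, 7.0 eV, is larger than the gap from the HOMO of partner A to the LUMO of partner B at B3LYP-D3(BJ)/def2-SVP, 4.4 eV.

How high is the climb? Unless something else is named, an energy here is an electronic energy with zero-point energy at ωB97M-V/def2-TZVP on geometries from B3LYP-D3(BJ)/def2-SVP in the gas phase, and a barrier is counted from the separated molecules. The calculation gives a barrier of 6.0 kcal/mol in electronic energy with zero-point energy above the separated molecules at ωB97M-V/def2-TZVP//B3LYP-D3(BJ)/def2-SVP in the gas phase.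

What does the bending cost, and what stands against it? The 23.2 kcal/mol of electronic energy to distort partner A, the 18.5 kcal/mol of electronic energy to distort partner B and the electronic interaction energy of -39.1 kcal/mol between them add up to the barrier of 2.6 kcal/mol in electronic energy above the separated molecules at B3LYP-D3(BJ)/def2-SVP in the gas phase.

Where does the step end? The five-membered ring is reached with a -21.4 kcal/mol reaction energy in electronic energy with zero-point energy between the separate, relaxed molecules of the two sides at ωB97M-V/def2-TZVP//B3LYP-D3(BJ)/def2-SVP in the gas phase.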